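How far along its path does the saddle point of `COC(=O)[C@:6]12[C@@](C)(C(F)(F)F)C[C@H:1]([CH:9]=[CH:8]1)[O:4][C:3]2=O>>COC(=O)[C:6]1=[CH:8][CH:9]=[CH:1]C[C@]1(C)C(F)(F)F.O=[C:3]=[O:4]` lie, and where does that stand among steps of its kind?

Start with the bonds that have to change. C6-C3 breaks and C1-O4 breaks, and those two are the whole list of bonds that go. Nothing new joins atoms that were apart. The two atoms cut out of the framework, C3 and O4, stay bonded to each other and leave as one small molecule, `O=C=O`. Everything else stays in one piece as `COC(=O)C1=CC=CC[C@]1(C)C(F)(F)F`.

As drawn, from left to right, this step is a retro-Diels-Alder loss of carbon dioxide from the bicyclic adduct of a 2-pyrone and an alkene.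

Now look at the adduct with its labels, `COC(=O)[C@:6]12[C@@](C)(C(F)(F)F)C[C@H:1]([CH:9]=[CH:8]1)[O:4][C:3]2=O`. Its two bridgeheads are C6 and C1, and three bridges of two atoms each run between them. One bridge is C8 and C9, joined by the double bond. Another is the lactone link, where C3 carries its carbonyl oxygen and O4 is tied to C1. The third bridge is saturated: a methylene group on C1, then a quaternary carbon on C6.

Next, read what sits on the reacting atoms. C6 has no hydrogen; it carries the methyl ester group, and its neighbour in the saturated bridge carries a methyl group and a trifluoromethyl group. C1 carries one hydrogen and the methylene group. C8 and C9 each carry one hydrogen. The ester group stays on C6 from one end of the step to the other, and the quaternary carbon keeps both of its substituents.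

Then follow the bonds that remain. C6-C8 rises to a double bond, and C9-C1 rises to a double bond. C8-C9 drops to a single bond, at the place where the adduct has its double bond. In the departing fragment, O4-C3 rises to a double bond, which gives carbon dioxide its second carbonyl group. The ring left in `COC(=O)C1=CC=CC[C@]1(C)C(F)(F)F` has six atoms, and its two double bonds are joined by one single bond.

A path was followed from the saddle point down to both ends, the adduct on one side and the two products on the other. The two breaking bonds, C6-C3 and C1-O4, are the ones to watch along it.

How far a bond has come means the share that it has made of its change in Wiberg bond order between the path's two ends; energies are electronic, at B3LYP-D3(BJ)/def2-SVP, in the gas phase, counted from the minimum at the reactant end of the path. 30.8 kcal/mol is the barrier, -14.8 kcal/mol the reaction energy. At the saddle point C6-C3 measures 1.88 Å (bond order 0.52) and C1-O4 measures 2.09 Å (bond order 0.31). The 246 steps of its class, computed alike, have a median of 54% for how far the two breaking bonds have come at the saddle point, and eight of ten lie between 53% and 55%; here it is 54% on the mean: this step lies at that median. Up to a reaction energy of -9.5 kcal/mol, their median, these steps make up the more downhill half, with saddle points at a median of 54%; the other half at 54%: within a point of each other: in this class the two halves do not part; this step is of the more downhill half. Beside two other classes computed alike, from the most downhill on, each with its median reaction energy and the median of how far the bonds have come at its saddle points: a hydride shift from boron to carbon in the Lewis adduct of a borane and a carbonyl compound, 238 steps: -37.7 kcal/mol, 9%; this step's class, 246 steps: -9.5 kcal/mol, 54%; a Chugaev elimination, 110 steps: +5.0 kcal/mol, 46%. Of every 100 steps of this step's class 0 have the bond in C6-C3's place further along at the saddle point, 100 the one in C1-O4's place, and in 0 the two are level or no call can be made; in this step C1-O4 is the further along. In this step's class the bonds have come within one point of the class's median in eight of ten or more of the steps: so much to allow for on a next step of the class.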